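`N#CC[C@:3]1([F:5])[N:1]=[N:8]1`

C3-N1 and C3-N8 are the two bonds that have to break in `N#CC[C@:3]1([F:5])[N:1]=[N:8]1>>N#CC[C:3][F:5].[N:1]#[N:8]`. As drawn, from left to right, this step is a loss of dinitrogen from a diazirine to a carbene. On the left stands one molecule, `N#CC[C:3]1([F:5])[N:1]=[N:8]1`, a three-membered ring of C3, N1 and N8, with N1 and N8 joined by a double bond. C3 is the ring's only carbon, and outside the ring it carries F5 and a methylene group, whose other end bears a cyano group. On the right stand two molecules. One is dinitrogen, `[N:1]#[N:8]`, made up of N1 and N8. The other is the carbene `N#CC[C:3][F:5]`, in which C3 has two partners, F5 and that same methylene group, and is drawn with neither a charge nor a hydrogen. No bond on the right joins atoms that were apart on the left. N1-N8 rises to a triple bond. Reaction energies are differences between the separate, relaxed molecules of the two sides; the energies are electronic, in the gas phase; the two levels differ in how the energy is computed, not in the structures: the geometries are those of B3LYP-D3(BJ)/def2-SVP. This step's reaction energy reads 9.5 kcal/mol at B3LYP/def2-SVP and 12.1 kcal/mol at B3LYP-D3(BJ)/def2-SVP; the shift is +2.6 kcal/mol. In this class, with 107 steps counted, shifts run from +2.5 kcal/mol to +4.5 kcal/mol in eight cases of ten, with a median of +3.3 kcal/mol; among those counted, this step lies inside that span. For a further step of this class, the reaction energy at B3LYP-D3(BJ)/def2-SVP is estimated as the one at B3LYP/def2-SVP plus 3.3 kcal/mol, usually to within 1.2 kcal/mol, as far as that span reaches from the median; the margin is on the shift between the two levels alone, not on how accurate either level is. For this step the rule yields 9.5 kcal/mol plus 3.3 kcal/mol, that is 12.8 kcal/mol, against 12.1 kcal/mol at B3LYP-D3(BJ)/def2-SVP; the difference, 0.7 kcal/mol, is inside the margin.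

How often such an estimate holds was counted on some computed cases of the class; for further cases it may hold less often.

This step's reaction energy is better taken from ωB97M-V/def2-TZVP, which on the same geometries gives +5.9 kcal/mol.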